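Start with the groups on the reacting atoms, and keep the drawing in front of you: `Fc1ccc([C:4]#[N+:1][CH2-:6])cc1.COCC[C:3]#[CH:2]>>COCC[C:3]1=[CH:2][CH2:6][N:1]=[C:4]1c1ccc(F)cc1`. The step drawn here, read from left to right, is a 1,3-dipolar cycloaddition of a nitrile ylide to an alkyne. What do you find in the ylide, `[CH2-:6][N+:1]#[C:4]c1ccc(F)cc1`? C4 carries a phenyl ring with a fluorine para to it, and a triple bond joins C4 to N1. N1 bears the formal positive charge. Its other neighbour, C6, is a methylene end with the formal negative charge. And the alkyne, `[CH:2]#[C:3]CCOC`? Its triple bond runs between C2 and C3. C2 is the terminal carbon and carries one hydrogen. C3 carries a two-carbon chain that ends in a methoxy group. Which bonds must form? Two of them: C4-C3 joins the ring-bearing carbon of the ylide to the substituted alkyne carbon, and C6-C2 joins the methylene end to the terminal alkyne carbon. What becomes of the triple bonds? Look at the product, `COCC[C:3]1=[CH:2][CH2:6][N:1]=[C:4]1c1ccc(F)cc1`. C3-C2 is drawn there as a double bond, and the carbon-nitrogen triple bond of the ylide is drawn as a double bond too. The product carries no formal charges. Its ring has five members, and you can walk it from N1 through C6, C2 and C3 to C4.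

The barriers told here are electronic energies, all at B3LYP-D3(BJ)/def2-SVP; barriers are heights above the separated molecules; no structure was relaxed in a solvent model: each such model acts on the gas-phase geometries as they are. This step's barrier is 6.2 kcal/mol in the gas phase and 7.5 kcal/mol in a conductor-like polarizable continuum model of acetonitrile; the shift with the change of medium is +1.3 kcal/mol. In the class as counted, 305 steps, this change of medium moves the barrier by +1.8 kcal/mol in the median; +1.1 kcal/mol to +2.6 kcal/mol covers eight of ten steps; this step belongs to those counted and lies within that span. Should a further step of the class come up, the barrier in the gas phase plus 1.8 kcal/mol serves as the estimate of the one in the conductor-like model of acetonitrile, plus or minus 0.8 kcal/mol, the span's greatest distance from the median; no error of a continuum model is in that margin, only the spread of the shift. On the present step 6.2 kcal/mol plus 1.8 kcal/mol comes out at 8.0 kcal/mol, beside 7.5 kcal/mol computed in the conductor-like model of acetonitrile; the two lie 0.5 kcal/mol apart, inside the margin; without the 1.8 kcal/mol of the rule the gap is 1.3 kcal/mol.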